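Read as drawn, `Br[C:2]#[N+:7][O-:6].c1cc([C:3]2=[CH:8]CCC2)co1>>Br[C:2]1=[N:7][O:6][C@@H:8]2CCC[C@:3]12c1ccoc1` puts a bromine atom directly on C2, which is bonded to N7, and N7 in turn is bonded to O6; N7 carries the formal positive charge and O6 the formal negative one. In the other reactant, C3 and C8 are joined by the double bond. C3 carries a furan ring and C8 carries one hydrogen, and both atoms belong to a ring of five carbons. On the product side, the bromine remains on C2 and the furan ring on C3. Two bonds form, C2-C3 and O6-C8, while C2-N7 drops from a triple to a double bond and C3-C8 drops to a single bond. As drawn, from left to right, this step is a 1,3-dipolar cycloaddition of a nitrile oxide to an alkene. At the saddle point, the reacting atoms form a ring of five atoms.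

The saddle point and the minima on both sides were optimised at B3LYP-D3(BJ)/def2-SVP, and every other level discussed here is a single point on those geometries. How high is the barrier at each level, and how far apart do the levels place it? Here the level is B3LYP-D3(BJ)/def2-SVP in the gas phase, energies are told in electronic energy and a barrier is measured from the separated molecules, save where something else is named.

The shifts come first. Of the four single points, the first pair share the name of their functional with the geometry's own level. In the first of the pair, in electronic energy in the gas phase, the change from B3LYP-D3(BJ)/def2-SVP to B3LYP/6-31G(d)//B3LYP-D3(BJ)/def2-SVP raises the barrier, counted from the separated molecules, by 7.9 kcal/mol (this shift includes the effect of dropping the dispersion correction). In the second, in electronic energy in the gas phase, the change from B3LYP-D3(BJ)/def2-SVP to B3LYP-D3(BJ)/def2-TZVP//B3LYP-D3(BJ)/def2-SVP raises the barrier, counted from the separated molecules, by 2.3 kcal/mol. The remaining two single points name a different functional. For the first of them, in electronic energy in the gas phase, the change from B3LYP-D3(BJ)/def2-SVP to M06-2X/6-31G(d)//B3LYP-D3(BJ)/def2-SVP raises the barrier, counted from the separated molecules, by 4.4 kcal/mol. For the last, in electronic energy in the gas phase, the change from B3LYP-D3(BJ)/def2-SVP to M06-2X/def2-TZVP//B3LYP-D3(BJ)/def2-SVP raises the barrier, counted from the separated molecules, by 8.8 kcal/mol.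

As for the barriers themselves, the barrier in electronic energy above the separated molecules in the gas phase, always with the saddle point and the minima on both sides as optimised at B3LYP-D3(BJ)/def2-SVP, comes to 4.3 kcal/mol at B3LYP-D3(BJ)/def2-SVP, 12.2 kcal/mol at B3LYP/6-31G(d), 6.6 kcal/mol at B3LYP-D3(BJ)/def2-TZVP, 8.7 kcal/mol at M06-2X/6-31G(d) and 13.1 kcal/mol at M06-2X/def2-TZVP.

What energy change separates the two sides of the step at each level? The sequence opens with a -50.3 kcal/mol reaction energy in electronic energy between the separate, relaxed molecules of the two sides at B3LYP-D3(BJ)/def2-SVP in the gas phase. Next comes a -45.6 kcal/mol reaction energy in electronic energy between the separate, relaxed molecules of the two sides at B3LYP/6-31G(d)//B3LYP-D3(BJ)/def2-SVP in the gas phase. The third figure is a -46.6 kcal/mol reaction energy in electronic energy between the separate, relaxed molecules of the two sides at B3LYP-D3(BJ)/def2-TZVP//B3LYP-D3(BJ)/def2-SVP in the gas phase. The fourth is a -61.9 kcal/mol reaction energy in electronic energy between the separate, relaxed molecules of the two sides at M06-2X/6-31G(d)//B3LYP-D3(BJ)/def2-SVP in the gas phase. The sequence closes with a -53.6 kcal/mol reaction energy in electronic energy between the separate, relaxed molecules of the two sides at M06-2X/def2-TZVP//B3LYP-D3(BJ)/def2-SVP in the gas phase.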